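Groups first, reading the reaction as drawn: `C[S:5][O:7][C@@H:8](c1ccc(F)cc1)[C:9]#[CH:6]>>C[S@:5]([CH:6]=[C:9]=[CH:8]c1ccc(F)cc1)=[O:7]`. S5 carries a methyl group and is singly bonded to O7. O7 is singly bonded to C8, the propargylic carbon, which carries one hydrogen, C9 and a phenyl ring with fluorine para to C8. C9 is triple-bonded to C6, and C6 carries one hydrogen, so the alkyne is terminal. None of the six ring carbons is among the reacting atoms, and the fluorine stands on that ring. C8 is a stereocentre in the reactant as drawn.

The step drawn here, read from left to right, is a [2,3]-sigmatropic rearrangement of a propargylic sulfenate to an allenyl sulfoxide.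

Five atoms take part: S5, O7, C8, C9 and C6. In the reactant they make an open chain running from sulfur through oxygen and the propargylic carbon to the alkyne end. C6-S5 forms, a new bond joining the alkyne end to sulfur. C8-O7 breaks, so the oxygen parts from the carbon bearing the aryl ring. C9-C8 rises to a double bond. O7-S5 rises to a double bond. C6-C9 is drawn as a triple bond on the left and as a double bond on the right. At the saddle point the reacting atoms form a ring of five atoms.

New in the product: S5 now bears the methyl group, a double-bonded O7 and C6, and it is the drawn stereocentre. C6, C9 and C8 make up an allene, with one hydrogen left on C6 and one hydrogen and the aryl ring on C8.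

Counted from the reactant at its lowest located minimum: electronic energies, gas phase, geometries from B3LYP-D3(BJ)/def2-SVP throughout. From B3LYP/def2-SVP to B3LYP-D3(BJ)/def2-SVP this step's barrier goes from 18.3 kcal/mol to 18.3 kcal/mol: by 0.0 kcal/mol. Over 42 steps of the class, computed alike, that change has a median of -2.3 kcal/mol; its middle eight tenths run from -4.0 kcal/mol to -0.5 kcal/mol: this step lies over the upper end of that span. For a next step of this class computed alike: add the class's median to the barrier at B3LYP/def2-SVP and allow for 1.8 kcal/mol: in eight of ten or more of these steps the sum lay that near the barrier at B3LYP-D3(BJ)/def2-SVP. For this step the sum did not come within the allowance: 16.0 kcal/mol, 2.3 kcal/mol from its barrier at B3LYP-D3(BJ)/def2-SVP; with nothing added the two barriers lie 0.0 kcal/mol apart; this step is one of the 42 steps counted.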